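Let's begin with what the forecaster could see, and what it could not. It had the structures, the bonds that change and the question asked; it had no number from the calculation. You start from the same drawing: `COC(=O)[CH:5]=[N+:6]=[N-:4].O=[N+]([O-])[C:8]1=[CH:2]CCC1>>COC(=O)[C@H:5]1[N:6]=[N:4][C@@:8]2([N+](=O)[O-])CCC[C@@H:2]12`.

As drawn, from left to right, this step is a 1,3-dipolar cycloaddition of a diazo compound to an alkene.

Now name the players: partner A is `COC(=O)[CH:5]=[N+:6]=[N-:4]`, which bears N4, C5 and N6, and partner B is `O=[N+]([O-])[C:8]1=[CH:2]CCC1`, which bears C2 and C8. Read the drawing carefully. Partner A carries the ester group on C5, and its chain runs from C5 through N6 to N4. Partner B is a five-membered carbon ring with the nitro group on C8, and C2 is the other end of its double bond. Two bonds form, C5-C2 and N4-C8, so a new five-membered ring closes through C5, N6, N4, C8 and C2. C2-C8 drops to a single bond, and so does C5-N6.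

What would someone armed only with this drawing say? The forecaster reasoned that C5 would be the nucleophilic end of partner A despite the ester group. It reasoned that the nitro group would pull density out of the double bond and make C2 the electrophilic end of partner B. The forecaster expected a short C5-C2 distance at the transition state from this match. N4-C8 should stay clearly longer, because the terminal nitrogen would be the weaker nucleophile and C8 would become a quaternary centre.

How high would the barrier be? The forecaster reasoned that the polarisation of partner B and the open s-trans arrangement should help, and it judged that the trisubstituted alkene and the nitro group would add to the cost of the approach.

And what would the saddle point look like? The forecaster reasoned that two new single bonds would form at the cost of two pi bonds with a substantial release of energy. It concluded that bond formation would be only partly developed and that the transition state would be early.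

Now open the calculation. How does the path run? The path runs in one stage. The saddle point has a single imaginary frequency of 444i cm-1. C5-C2 makes up 63% of the stretching of the two forming bonds in the imaginary mode, and N4-C8 makes up 37% of the stretching of the two forming bonds in the imaginary mode.

Then take the geometry, one new bond at a time. At the carbon end, the optimised structure has a C5-C2 distance of 2.14 Å at the transition state. The forecast of 2.15 Å for C5-C2 proved 0.01 Å too long, which counts as a hit. At the nitrogen end, you find an N4-C8 distance of 2.31 Å. The forecast of 2.60 Å for N4-C8 proved 0.29 Å too long. For scale, the new ring closes with a C5-C2 distance of 1.55 Å at the product end of the path and an N4-C8 distance of 1.50 Å.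

Now turn to bond orders, and here a definition comes in: by bond order is meant the Wiberg bond order in the IAO basis, by charge the IAO charge, at B3LYP-D3(BJ)/def2-SVP. How far have the new bonds come, then? The bond order of N4-C8 at the transition state, 0.26, is smaller than that of C5-C2, 0.41. C5-C2 has covered 42% of the way to its product bond order at the transition state, and N4-C8 has covered 27% of the way to its product bond order. What about the bonds inside each partner? There you find a C2-C8 bond order of 1.42, an N6-N4 bond order of 2.34 and a C5-N6 bond order of 1.20. The two forming bonds have made 35% of their change in bond order on average. The blind forecast that the transition state would be early holds: this is an early transition state.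

Does charge move between the partners? Partner A has given up 0.13 e of charge at the transition state, and partner B has taken up 0.13 e of charge at the transition state. Look at C5: you can set a charge of -0.27 e on C5 at the reactant end of the path beside a charge of -0.16 e on C5 at the transition state.

That leaves the energies, so fix the convention before you read any of them. What follows is electronic energy at ωB97M-V/def2-TZVP on geometries from B3LYP-D3(BJ)/def2-SVP in the gas phase, with each barrier counted from the separated molecules, wherever nothing else is named. Begin with the whole step, which comes with a -32.6 kcal/mol reaction energy between the separate, relaxed molecules of the two sides, in electronic energy at ωB97M-V/def2-TZVP//B3LYP-D3(BJ)/def2-SVP in the gas phase.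

What does it cost to bring the partners into shape? For the first partner the calculation charges 20.9 kcal/mol of electronic energy to distort partner A into its transition-state shape at B3LYP-D3(BJ)/def2-SVP in the gas phase. The second partner needs 9.8 kcal/mol of electronic energy to distort partner B into its transition-state shape at B3LYP-D3(BJ)/def2-SVP in the gas phase. Against these stands an electronic interaction energy of -22.8 kcal/mol between the two distorted partners at the transition state at B3LYP-D3(BJ)/def2-SVP in the gas phase. The 20.9 kcal/mol of electronic energy to distort partner A, the 9.8 kcal/mol of electronic energy to distort partner B and the electronic interaction energy of -22.8 kcal/mol between them add up to the barrier of 7.9 kcal/mol in electronic energy above the separated molecules at B3LYP-D3(BJ)/def2-SVP in the gas phase.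

So how high is the barrier in the convention you fixed above? The calculation arrives at a barrier that comes to 12.4 kcal/mol above the separated molecules, in electronic energy at ωB97M-V/def2-TZVP//B3LYP-D3(BJ)/def2-SVP in the gas phase. The blind forecast of 13.0 kcal/mol for the barrier in electronic energy above the separated molecules at ωB97M-V/def2-TZVP//B3LYP-D3(BJ)/def2-SVP in the gas phase proved 0.6 kcal/mol too high, which counts as a hit.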